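What is the barrier of the step `C[Si](C)(C)O[C@@H:1]1[CH:5]=[CH:9][S:8]1>>C[Si](C)(C)O/[CH:1]=[CH:5]/[CH:9]=[S:8]`, and how does that one saddle point read in other kinds of energy and at other levels of theory?

The bond that has to break is S8-C1, and no new bond between separate atoms has to be made. The drawn structures change elsewhere as well: C5-C1 rises to a double bond, S8-C9 rises to a double bond, and C9-C5 drops to a single bond. The ring of the reactant has four atoms, and the product is an open chain. C1 carries the oxygen of the trimethylsilyloxy group in both structures, and S8 ends the chain, doubly bonded to C9. As drawn, from left to right, this step is a four-electron ring opening of a 2H-thiete.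

How high is the saddle point between these two structures? What happens to that number when the bare electronic energy gives way to zero-point energy, enthalpy and free energy? What happens when the geometries stay and the level of theory changes? And where does the step end in energy?

Here the level is ωB97M-V/def2-TZVP//B3LYP-D3(BJ)/def2-SVP in the gas phase, energies are told in electronic energy and a barrier is measured from the reactant at its lowest located minimum, save where something else is named. The step has a barrier of 12.6 kcal/mol above the reactant at its lowest located minimum, in electronic energy at ωB97M-V/def2-TZVP//B3LYP-D3(BJ)/def2-SVP in the gas phase. The same saddle point and the same reactant now pass through the other kinds of energy. Next comes a barrier of 12.0 kcal/mol above the reactant at its lowest located minimum, in electronic energy with zero-point energy at ωB97M-V/def2-TZVP//B3LYP-D3(BJ)/def2-SVP in the gas phase. The saddle point then presents a barrier of 11.8 kcal/mol above the reactant at its lowest located minimum, in enthalpy at ωB97M-V/def2-TZVP//B3LYP-D3(BJ)/def2-SVP in the gas phase. The step then carries a barrier of 12.1 kcal/mol above the reactant at its lowest located minimum, in free energy (harmonic, 1 atm) at ωB97M-V/def2-TZVP//B3LYP-D3(BJ)/def2-SVP in the gas phase. Treating the low modes differently gives a barrier of 12.1 kcal/mol above the reactant at its lowest located minimum, in free energy (low modes after Grimme, 1 atm) at ωB97M-V/def2-TZVP//B3LYP-D3(BJ)/def2-SVP in the gas phase.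

The standard state of a free energy is the reference condition, a fixed pressure or a fixed concentration of each dissolved species, at which that free energy is quoted. With the other standard state the step has a barrier of 12.1 kcal/mol above the reactant at its lowest located minimum, in free energy (harmonic, 1 M) at ωB97M-V/def2-TZVP//B3LYP-D3(BJ)/def2-SVP in the gas phase. With both choices made at once it has a barrier of 12.1 kcal/mol above the reactant at its lowest located minimum, in free energy (low modes after Grimme, 1 M) at ωB97M-V/def2-TZVP//B3LYP-D3(BJ)/def2-SVP in the gas phase.

The same comparison can be made at the level on which the geometries were optimised, one kind of energy at a time. First, going from electronic energy to electronic energy with zero-point energy at B3LYP-D3(BJ)/def2-SVP in the gas phase moves the barrier, counted from the reactant at its lowest located minimum, by 0.6 kcal/mol: the two values count as about the same. Then, going from electronic energy to enthalpy at B3LYP-D3(BJ)/def2-SVP in the gas phase moves the barrier, counted from the reactant at its lowest located minimum, by 0.8 kcal/mol: the two values count as about the same. Last, going from electronic energy to free energy (harmonic, 1 atm) at B3LYP-D3(BJ)/def2-SVP in the gas phase moves the barrier, counted from the reactant at its lowest located minimum, by 0.5 kcal/mol: the two values count as about the same.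

The next question keeps the structures and changes only the level that assigns their energies. With the saddle point and the minima on both sides kept as optimised at B3LYP-D3(BJ)/def2-SVP, the barrier in electronic energy above the reactant at its lowest located minimum in the gas phase comes to 7.0 kcal/mol at B3LYP-D3(BJ)/def2-SVP, 6.9 kcal/mol at B3LYP/6-31G(d), 11.4 kcal/mol at ωB97X-D/6-311+G(d,p), 11.1 kcal/mol at ωB97X-D/def2-SVP and 12.6 kcal/mol at ωB97M-V/def2-TZVP. Each level can now be set against the geometry's own. For the first comparison, from B3LYP-D3(BJ)/def2-SVP to B3LYP/6-31G(d)//B3LYP-D3(BJ)/def2-SVP the barrier, counted from the reactant at its lowest located minimum, moves by 0.1 kcal/mol: the two values count as about the same; both barriers are in electronic energy in the gas phase. For the second, from B3LYP-D3(BJ)/def2-SVP to ωB97X-D/def2-SVP//B3LYP-D3(BJ)/def2-SVP the barrier, counted from the reactant at its lowest located minimum, rises by 4.1 kcal/mol; both barriers are in electronic energy in the gas phase. For the third, from B3LYP-D3(BJ)/def2-SVP to ωB97X-D/6-311+G(d,p)//B3LYP-D3(BJ)/def2-SVP the barrier, counted from the reactant at its lowest located minimum, rises by 4.4 kcal/mol; both barriers are in electronic energy in the gas phase.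

Where does the step lead, once `C[Si](C)(C)O/C=C/C=S` is reached? The step has a reaction energy that comes to -7.7 kcal/mol between the minima at the two ends of the path, in electronic energy at ωB97M-V/def2-TZVP//B3LYP-D3(BJ)/def2-SVP in the gas phase. The step also shows a reaction energy that comes to -14.0 kcal/mol between the minima at the two ends of the path, in electronic energy at B3LYP-D3(BJ)/def2-SVP in the gas phase.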